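`C[C@:5]1(c2ccco2)[CH:9]=[CH:8][C:2]1=O`

A: What does one group on C5 do to the barrier of this step, when 2-furyl takes the place of acetoxy?

B: Draw the step for me, both members.

A: The 2-furyl member runs `C[C@:5]1(c2ccco2)[CH:9]=[CH:8][C:2]1=O>>C/[C:5](c1ccco1)=[CH:9]\[CH:8]=[C:2]=O`. The acetoxy member runs `CC(=O)O[C@@:5]1(C)[CH:9]=[CH:8][C:2]1=O>>CC(=O)O/[C:5](C)=[CH:9]/[CH:8]=[C:2]=O`.

B: Both reactants hold a four-membered ring. What changes in it?

A: C2-C5 breaks and the ring opens to a chain. C2-C8 rises to a double bond, C9-C5 rises to a double bond, and C8-C9 drops to a single bond. C2 keeps its oxygen and ends as the centre of a ketene.

B: And where does the varied group stand?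

A: On C5, an atom that gives up a bond in this step. A methyl group shares C5 with it in both members. In the acetoxy member an oxygen joins the group to C5; in the 2-furyl member a ring carbon does that.

B: That leaves three open questions. How high is each barrier? What charge sits on C5 at each transition state? Where does each step end?

A: Here the level is ωB97M-V/def2-TZVP//B3LYP-D3(BJ)/def2-SVP in the gas phase, energies are told in electronic energy and a barrier is measured from the minimum at the reactant end of the path, save where something else is named. In the calculation, from the acetoxy member to the 2-furyl member the barrier in electronic energy above the minimum at the reactant end of the path at ωB97M-V/def2-TZVP//B3LYP-D3(BJ)/def2-SVP in the gas phase goes down by 1.6 kcal/mol, from 27.9 kcal/mol to 26.3 kcal/mol.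

B: Start at the atom that carries the group. What charge does C5 hold at each saddle point?

A: Charges are IAO charges and bond orders are Wiberg bond orders in the IAO basis, at B3LYP-D3(BJ)/def2-SVP. For these two structures, the charge on C5 at the transition state of the acetoxy member, 0.11 e, is more positive than that at the transition state of the 2-furyl member, -0.07 e.

B: Now the breaking bond itself and its other atom. How far has C2-C5 come, and what charge sits on C2?

A: The two members are about the same in the share of its change in bond order that C2-C5 has made and the charge on C2, all at the transition state.

B: Where on the path does each saddle point stand?

A: The transition state is late in both members.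

B: And the end of the path, each product against its reactant?

A: Over the whole step, the reaction energy in electronic energy between the minima at the two ends of the path at ωB97M-V/def2-TZVP//B3LYP-D3(BJ)/def2-SVP in the gas phase for the acetoxy member, -0.4 kcal/mol, is higher than that for the 2-furyl member, -5.6 kcal/mol.

B: One check on method. What do the geometry calculations give for the two barriers on their own?

A: Those calculations show a barrier for the acetoxy member of 24.0 kcal/mol in electronic energy above the minimum at the reactant end of the path at B3LYP-D3(BJ)/def2-SVP in the gas phase. Beside it stands a barrier for the 2-furyl member of 20.8 kcal/mol in electronic energy above the minimum at the reactant end of the path at B3LYP-D3(BJ)/def2-SVP in the gas phase.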